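The forecaster could see two drawn molecules, the product, and the list of bonds that change; it could see no energy, no geometry and no bond order. The step as drawn is `C=[C:2](C)[N:4](C)[C:5](O)=[O:7].C[OH:3]>>C=[C:2](C)[C:5](O)([OH:7])[N:4](C)[O:3]C`. To fix the names, partner A is `C=[C:2](C)[N:4](C)[C:5](=[O:7])O`, which bears C2, N4, C5 and O7, and partner B is `C[OH:3]`, which bears O3 and H3. The drawings themselves say what has to happen. C5-C2 forms while N4-C2 breaks. N4-O3 forms, O3-H3 breaks, and O7-H3 forms. In the product C5 bears two hydroxyl groups, and the methoxy group stands on nitrogen. The reacting atoms form a ring of six atoms at the saddle point.

From these drawings the forecaster reasoned that a great deal is asked of one transition state. It reasoned that cutting nitrogen from the vinyl carbon would give up conjugation, and that turning the carbonyl oxygen into a hydroxyl group would give up what the carbonyl group contributes. The forecaster judged the returns to be poor, and it expected the new nitrogen-oxygen bond to be a weak one. It thought that methanol would give little help, either through its oxygen at nitrogen or through its proton at the carbonyl oxygen. The forecaster concluded that the product should lie high and that the barrier should exceed that of ordinary pericyclic steps. Because the product was thought to lie high, the forecaster inferred that the transition state should resemble it. The new carbon-carbon bond was expected to be already fairly short there, and the methanol proton was expected to have moved some way off its oxygen toward the carbonyl oxygen. The transition state, to the forecaster, should be late.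

The calculation can now be taken item by item, beginning with the geometry of the saddle point. The optimised structure has a single imaginary frequency of 528i cm-1. The migrating carbon comes next, and the computed structure shows C5-C2 measuring 1.65 Å at the transition state, to be set beside C5-C2 measuring 1.53 Å at the product end of the path. The blind forecast of 1.90 Å for C5-C2 at the transition state came out 0.25 Å too long. The bond that gives way on the other side of C2 appears as N4-C2 measuring 2.09 Å, and the contact of methanol oxygen with nitrogen as N4-O3 measuring 2.10 Å. The proton is the remaining matter of geometry. The calculation locates it with O3-H3 measuring 1.04 Å and O7-H3 measuring 1.51 Å. On the proton's distance from its own oxygen, the forecast of 1.35 Å for O3-H3 came out 0.31 Å too long.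

The height of the saddle point is the next question, and a convention is needed for it: energies are given in electronic energy at M06-2X/def2-TZVP//B3LYP-D3(BJ)/def2-SVP in the gas phase, unless something else is named, and a barrier is counted from the separated molecules. Splitting the energy between the two molecules gives an electronic distortion energy of partner A of 109.9 kcal/mol at B3LYP-D3(BJ)/def2-SVP in the gas phase. For methanol the same analysis gives an electronic distortion energy of partner B of 3.7 kcal/mol at B3LYP-D3(BJ)/def2-SVP in the gas phase. Set against these stands an electronic interaction energy of -26.0 kcal/mol between the two distorted partners at the transition state at B3LYP-D3(BJ)/def2-SVP in the gas phase. At the level of the geometry the result is a barrier in electronic energy above the separated molecules at B3LYP-D3(BJ)/def2-SVP in the gas phase that comes to 87.5 kcal/mol. The single-point energy yields a barrier in electronic energy above the separated molecules at M06-2X/def2-TZVP//B3LYP-D3(BJ)/def2-SVP in the gas phase that comes to 98.9 kcal/mol. The blind forecast of 72.0 kcal/mol for the barrier in electronic energy above the separated molecules at M06-2X/def2-TZVP//B3LYP-D3(BJ)/def2-SVP in the gas phase came out 26.9 kcal/mol too low.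

What remains is how far each bond has come at the saddle point. Concerning the definitions, the charges are IAO charges and the bond orders are of Wiberg's kind, in the IAO basis, at B3LYP-D3(BJ)/def2-SVP. For the two bonds at C2, C5-C2 stands at 73% of its change in bond order at the transition state, and N4-C2 stands at 76% of its change in bond order. At nitrogen, N4-O3 stands at 33% of its change in bond order. For the proton, O3-H3 stands at 16% of its change in bond order, and O7-H3 stands at 16% of its change in bond order. Over the whole set, the several forming and breaking bonds have made 43% of their change in bond order on average. As to the place of the saddle point on the path, the blind forecast that the transition state would be late does not hold: this is a central transition state.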